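Begin with the drawing: `C[C:6](C)=[C:3]=O.FC[C:5]#[CH:4]>>C[C:6]1(C)[C:3](=O)[CH:4]=[C:5]1CF`. On the left stands `C[C:6](C)=[C:3]=O`: C6 carries two methyl groups and a double bond to C3, and C3 carries a double bond to the oxygen. C3 sits between C6 and the oxygen, with two double bonds and no other group. Also on the left stands `[CH:4]#[C:5]CF`: C4 is the alkyne end and carries the hydrogen, and C5 carries a methylene group with the fluorine on it. The fluorine sits on the carbon next to C5, and the two methyl groups sit right on C6.

As drawn, from left to right, this step is a [2+2] cycloaddition of a ketene with an alkyne to a cyclobutenone.

Now the bonds, and you can count them off the product `C[C:6]1(C)[C:3](=O)[CH:4]=[C:5]1CF`. Two bonds form: C3-C4 and C6-C5. C6-C3 drops to a single bond. C4-C5 stands triple on the left of the drawing and double in the product. Each new bond joins a carbon of the ketene to a carbon of the alkyne. The product holds a ring of four carbon atoms, with the oxygen outside it on one ring carbon. In that ring, C3 keeps its oxygen, C4 its hydrogen, C5 its methylene group with the fluorine, and C6 its two methyl groups.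

You need two conventions for everything that comes. In this case, the level is B3LYP-D3(BJ)/def2-SVP in the gas phase and the energies are given in electronic energy, unless something else is named; a barrier is counted from the complex of the two partners. Alongside that, the bond orders are of Wiberg's kind, in the IAO basis and the charges are IAO charges.

Now walk along the path, and keep your eye on C3, C4, C5 and C6. Where does the transition state lie? The transition state lies at 21% of the stretch of the path in which the bonds change. Look at C6-C5 and C3-C4 at that place: 21% into the stretch of the path in which the bonds change, the electronic energy at B3LYP-D3(BJ)/def2-SVP in the gas phase stands at 26.1 kcal/mol above the complex of the two partners; C6-C5 is 2.88 Å long (bond order 0.16), C3-C4 is 1.73 Å long (0.57). In the calculation, the climb to the transition state comes out as a barrier in electronic energy above the complex of the two partners at B3LYP-D3(BJ)/def2-SVP in the gas phase that comes to 26.1 kcal/mol. Beside it stands a barrier in electronic energy above the complex of the two partners at ωB97M-V/def2-TZVP//B3LYP-D3(BJ)/def2-SVP in the gas phase that comes to 31.6 kcal/mol.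

Which of the two new bonds has come further at the transition state? C3-C4 is further along than C6-C5 at the transition state. How far along is the transition state when you go by bond order? The two forming bonds have made 36% of their change in bond order at the transition state, on average: by that measure (under 40% early, over 60% late) it is early; where it lies on the way, in per cent of the stretch, is another measure.

Do the two new bonds change together or one after the other? Along the path C3-C4 changes before C6-C5. Each bond has its own place on the stretch: C3-C4 is half changed at 19% of the stretch of the path in which the bonds change, and C6-C5 is half changed at 61% of that stretch. The path runs in one stage.

Now turn to C6-C5, the bond that joins the carbon with the two methyl groups to the carbon with the methylene group, and read C3-C4 beside it. 74% into the stretch of the path in which the bonds change, the electronic energy at B3LYP-D3(BJ)/def2-SVP in the gas phase stands at 11.1 kcal/mol above the complex of the two partners; C6-C5 is 2.15 Å long (bond order 0.62), C3-C4 is 1.50 Å long (0.95). The point at 74% of that stretch is not the path's end: its energy stands 53.7 kcal/mol above the minimum at the product end of the path. For the whole step the calculation gives a reaction energy of -42.6 kcal/mol in electronic energy between the minima at the two ends of the path at B3LYP-D3(BJ)/def2-SVP in the gas phase.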